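`Cn1[cH:9][cH:7][cH:4][c:3]1O`

C9-C3 has to be made, and C9-C7, C7-C4 and C4-C3 have to change, in `Cn1[cH:9][cH:7][cH:4][c:3]1O>>CN1[C@@H:9]2[CH:7]=[CH:4][C@:3]12O`. A carbon-carbon bond forms, an aromatic carbon-carbon bond becomes a double bond, two aromatic carbon-carbon bonds become single bonds and two aromatic carbon-nitrogen bonds become single bonds: this pattern the step shares with the other members of its class, steps that start from one molecule, all from two public data sets, all recomputed at one level. The class takes in which changing bonds share an atom and leaves out all else in a structure; in size the members go up to 9 non-hydrogen atoms.

The starting material is a pyrrole: a five-membered aromatic ring built from one nitrogen and the four carbons C9, C7, C4 and C3. The nitrogen carries a methyl group, C3 carries a hydroxyl group, and C9, C7 and C4 carry one hydrogen each. C9 and C3 are both bonded to the nitrogen and have no bond to each other, so the bond to be made joins two atoms already linked through that nitrogen. Drawn with localised bonds, the ring has its double bonds at C9-C7 and C4-C3, with the single bond C7-C4 between them. C9-C3 forms between the two carbons flanking the nitrogen. C9-C7 drops to a single bond, C4-C3 drops to a single bond, and C7-C4 rises to a double bond. The product is a fused bicycle: a three-membered ring of the nitrogen, C9 and C3, and a four-membered ring of C9, C7, C4 and C3, sharing the new bond C9-C3. C3 now bears the nitrogen, the hydroxyl group, C4 and C9; C9 bears the nitrogen, C7, C3 and a hydrogen.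

Measured from the minimum at the reactant end of the path, the two barriers share one level, B3LYP-D3(BJ)/def2-SVP, which also gave geometries and harmonic frequencies; the gas counts as ideal, 1 atm, 298.15 K; in this class one molecule passes through the saddle point. A Gibbs free energy of activation adds to the electronic barrier the changes in zero-point energy, thermal enthalpy and, times minus the temperature, entropy. This step's barrier goes from 99.8 kcal/mol in electronic energy to 97.9 kcal/mol in free energy: by -1.9 kcal/mol. Counted over 58 of the class's steps, the correction has a median of -1.8 kcal/mol; the middle four fifths reach from -2.8 kcal/mol to -0.9 kcal/mol; the step told here lies inside that range. On a further step of the class take 1.8 kcal/mol off the electronic barrier and keep a margin of 1.0 kcal/mol: that held in at least four of five counted steps. The rule's answer for this step is 98.0 kcal/mol, the calculated barrier 97.9 kcal/mol; they part by 0.1 kcal/mol: inside the margin.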